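Two bonds have to be made in `[CH2:9]=[S+:5][O-:3].CO[CH:4]=[CH2:1]>>CO[C@H:4]1[CH2:9][S:5][O:3][CH2:1]1`: C9-C4 and O3-C1. As drawn, from left to right, this step is a 1,3-dipolar cycloaddition of a sulfine (a thiocarbonyl oxide) to an alkene. On the left stands the sulfine `[CH2:9]=[S+:5][O-:3]`, a chain of three atoms: the methylene carbon C9 is double-bonded to S5, which carries a formal positive charge, and S5 is singly bonded to O3, which carries a formal negative charge. Its partner is methyl vinyl ether, `[CH2:1]=[CH:4]OC`, whose double bond joins C4, bearing the methoxy group and one hydrogen, to the methylene carbon C1. On the right stands `CO[C@@H:4]1[CH2:1][O:3][S:5][CH2:9]1`, a neutral saturated five-membered ring with the atoms in the sequence C4, C9, S5, O3, C1, the methoxy group on C4, and C4 drawn as a stereocentre. The two double bonds are gone: C9-S5 drops to a single bond, and C4-C1 drops to a single bond. By reaction energy is meant the difference between the separate, relaxed molecules of the two sides; the energies are electronic, in the gas phase; one set of geometries, optimised at B3LYP-D3(BJ)/def2-SVP, serves both levels. This step's reaction energy is -39.9 kcal/mol at B3LYP-D3(BJ)/def2-SVP and -30.6 kcal/mol at ωB97M-V/def2-TZVP; that is a shift of +9.3 kcal/mol. In this class, with 512 steps counted, the same change of level shifts the reaction energy by +8.1 kcal/mol in the median, by +6.5 kcal/mol to +9.6 kcal/mol in eight of ten; this step, one of those counted, lies inside that span. With a further step of this class in hand, the class's rule gives its reaction energy at ωB97M-V/def2-TZVP as the one at B3LYP-D3(BJ)/def2-SVP plus 8.1 kcal/mol; the margin is 1.6 kcal/mol, that span's farthest reach from its median; what the margin covers is the shift's spread among the counted steps, not the error of either level. Worked on this step, -39.9 kcal/mol plus 8.1 kcal/mol makes -31.8 kcal/mol, against -30.6 kcal/mol at ωB97M-V/def2-TZVP, a gap of 1.2 kcal/mol, inside the margin.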